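What has to happen for `N#C/[CH:3]=[CH:2]\[O:1][CH2:9][CH:4]=[CH2:7]>>N#C[C@H:3]([CH2:7][CH:4]=[CH2:9])[CH:2]=[O:1]` to go, and how high is its barrier?

Begin with the bonds that have to be made and broken: C3-C7 forms and O1-C9 breaks. Those two are the only bonds that appear or vanish outright, and the others change their order. To see how this works, read the reactant along its chain, starting from the cyano group. That group stands on C3, and C3 is joined by a double bond to C2. C2 carries O1, the ether oxygen, and O1 is linked to the methylene carbon C9. C9 is attached to C4, and C4 is joined by a double bond to C7, a methylene end.

So C3, C2, O1, C9, C4 and C7 make a row of six atoms. C3 and C7 are its two ends, and they are the atoms that meet. O1-C9 is the bond in the middle of the row, and it is the one that is cut.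

Now look at the product and see what has become of each piece. C2-O1 rises to a double bond, which makes C2 an aldehyde carbon. C3-C2 drops to a single bond. At the other end of the row, C9-C4 rises to a double bond and C4-C7 drops to a single bond. C9 is now the methylene end of an allyl group, and that group hangs from C3 through C7.

Count the double bonds on each side: the reactant has two between carbons, and the product has one between carbons and one between carbon and oxygen. No hydrogen moves, and the cyano group takes part in none of the changes, so the product is an isomer of the reactant. C3 ends up with four different groups, and the product is drawn as one of its two mirror forms.

All six bond changes belong to the same step. At its transition state the reacting atoms O1, C2, C3, C7, C4 and C9 form a ring of six atoms, in the shape of a boat.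

Each number in a solvent rests on single points at the gas-phase geometries, in electronic energy at B3LYP-D3(BJ)/def2-SVP, and is set against the gas phase; the barrier is counted from the minimum at the reactant end of the path; up to 0.5 kcal/mol counts as about the same. For this rearrangement the calculation finds a barrier of 30.9 kcal/mol in the gas phase. With the conductor-like model, acetonitrile lowers the barrier by 2.5 kcal/mol; toluene lowers it by 1.3 kcal/mol. With SMD, acetonitrile lowers the barrier by 2.3 kcal/mol; toluene lowers it by 1.1 kcal/mol. For each solvent the two continuum models, the conductor-like one and SMD, give barriers within 0.5 kcal/mol of each other. The charges are IAO charges. The labelled atoms are O1, C2 and C3 at the oxygen end of the reactant and C9, C4 and C7 of its allyl part, and at them C3-C7 forms, O1-C9 breaks, C2-O1 and C9-C4 rise to double bonds, and C3-C2 and C4-C7 drop to single bonds. Signs aside, the labelled atoms bear 0.15 e more charge at the transition state than at the reactant end of the path. Of every 100 steps computed alike whose labelled atoms bear over 0.10 e more charge, signs aside, at the transition state, acetonitrile in the conductor-like model lowers the barrier in 64, leaves it about the same in 20 and raises it in 16: this step is one of the 64 with the lower barrier; in SMD acetonitrile lowers this step's barrier.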